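Let us put the step on the board and read it slowly: `C[C:3](=[O:5])[C:8](c1ccco1)=[C:4]=[O:10].C[C:1]#[C:2]C>>C[c:3]1[o:5][c:1](C)[c:2](C)[c:4](=[O:10])[c:8]1-c1ccco1`. On the left, C3 carries a methyl group, is double-bonded to O5 and is joined to C8. C8 carries a furan ring and is double-bonded to C4, the ketene carbon, which is double-bonded to O10. The other partner is a small alkyne: C1 and C2 are triply bonded, with one methyl group on each.

Now the right-hand side. O5-C1 and C4-C2 are the new bonds, and the ring C3, O5, C1, C2, C4, C8 has six atoms. C3-C8 rises to a double bond, while O5-C3 and C8-C4 each drop to a single bond and C1-C2 drops to a double bond. The furan ring stays on C8, and the three methyl groups stay on their carbons. The step drawn here, read from left to right, is a [4+2] cycloaddition of an alpha-oxoketene with an alkyne to a 4H-pyran-4-one.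

The saddle point and the minima on both sides come from optimisation at B3LYP-D3(BJ)/def2-SVP, and every other level we look at is a single point on those structures. So we have some open questions. How high is the barrier at the level that found the structures? What does going to PBE0-D3(BJ)/def2-SVP do to it? What about ωB97X-D/def2-SVP and ωB97X-D/6-311+G(d,p)?

What follows is electronic energy at B3LYP-D3(BJ)/def2-SVP in the gas phase wherever nothing else is named, with each barrier counted from the complex of the two partners. We begin with a change of functional on the same basis set: in electronic energy in the gas phase, the change from B3LYP-D3(BJ)/def2-SVP to PBE0-D3(BJ)/def2-SVP//B3LYP-D3(BJ)/def2-SVP lowers the barrier, counted from the complex of the two partners, by 2.0 kcal/mol. A further functional on that basis set comes next: in electronic energy in the gas phase, the change from B3LYP-D3(BJ)/def2-SVP to ωB97X-D/def2-SVP//B3LYP-D3(BJ)/def2-SVP raises the barrier, counted from the complex of the two partners, by 4.9 kcal/mol. Now a different basis set enters as well: in electronic energy in the gas phase, the change from B3LYP-D3(BJ)/def2-SVP to ωB97X-D/6-311+G(d,p)//B3LYP-D3(BJ)/def2-SVP raises the barrier, counted from the complex of the two partners, by 6.4 kcal/mol.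

Let us write the barriers themselves in a column, keeping that order of levels. At the top goes the starting value, a barrier of 20.6 kcal/mol in electronic energy above the complex of the two partners at B3LYP-D3(BJ)/def2-SVP in the gas phase. Beneath it the calculation gives a barrier of 18.6 kcal/mol in electronic energy above the complex of the two partners at PBE0-D3(BJ)/def2-SVP//B3LYP-D3(BJ)/def2-SVP in the gas phase. The next line holds a barrier of 25.5 kcal/mol in electronic energy above the complex of the two partners at ωB97X-D/def2-SVP//B3LYP-D3(BJ)/def2-SVP in the gas phase. The column closes with a barrier of 27.0 kcal/mol in electronic energy above the complex of the two partners at ωB97X-D/6-311+G(d,p)//B3LYP-D3(BJ)/def2-SVP in the gas phase.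

What about the two ends of the path, taken at the same levels? For the step as a whole we start from a reaction energy of -58.0 kcal/mol in electronic energy between the minima at the two ends of the path at B3LYP-D3(BJ)/def2-SVP in the gas phase. Beside it we write a reaction energy of -65.8 kcal/mol in electronic energy between the minima at the two ends of the path at PBE0-D3(BJ)/def2-SVP//B3LYP-D3(BJ)/def2-SVP in the gas phase. Then comes a reaction energy of -58.7 kcal/mol in electronic energy between the minima at the two ends of the path at ωB97X-D/def2-SVP//B3LYP-D3(BJ)/def2-SVP in the gas phase. The row closes with a reaction energy of -50.4 kcal/mol in electronic energy between the minima at the two ends of the path at ωB97X-D/6-311+G(d,p)//B3LYP-D3(BJ)/def2-SVP in the gas phase.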